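Both reactions join the same diazo compound, `CC=[N+]=[N-]`, to a terminal alkyne that carries a methylene carbon on its inner alkyne carbon. The labelled reaction of the 2-fluorophenyl member, `C[CH:6]=[N+:1]=[N-:2].Fc1ccccc1C[C:4]#[CH:9]>>C[C@H:6]1[N:1]=[N:2][CH:9]=[C:4]1Cc1ccccc1F`, marks the atoms, and the ethoxycarbonyl member uses the same labels. In both, C6-C4 forms, N2-C9 forms, and a ring of five atoms closes through C6, N1, N2, C9 and C4. One thing differs: the group on the methylene carbon. It is 2-fluorophenyl in `[CH:9]#[C:4]Cc1ccccc1F` and ethoxycarbonyl in `[CH:9]#[C:4]CC(=O)OCC`. The methylene carbon is bonded to C4, an atom that takes up a new bond, and the changed group stands on this neighbour, on none of the reacting atoms itself. Two questions are open. How high is the barrier in each member? And what does the transition state look like at C4 and at the other reacting atoms?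

Unless the sentence names something else, read every energy as electronic energy at ωB97M-V/def2-TZVP on geometries from B3LYP-D3(BJ)/def2-SVP in the gas phase and every barrier as measured from the complex of the two partners. In the calculation, from the ethoxycarbonyl member to the 2-fluorophenyl member the barrier in electronic energy above the complex of the two partners at ωB97M-V/def2-TZVP//B3LYP-D3(BJ)/def2-SVP in the gas phase goes down by 1.5 kcal/mol, from 20.2 kcal/mol to 18.7 kcal/mol.

Next come the two transition states, in each of which the reacting atoms form a ring of five atoms. Bond orders are Wiberg bond orders in the IAO basis and charges are IAO charges, at B3LYP-D3(BJ)/def2-SVP. Along the path, the transition state is early in both members. How far has C6-C4, the new bond on C4, come in each member? How far has N2-C9 come at the terminal carbon, and how evenly do the two bonds grow? What charges sit on C6, N2, C4 and C9? For all of these, the two members are about the same in the mean share of their change in bond order that the two forming bonds have made, the charge on C6, the charge on N2, the charge on C4, the charge on C9 and the synchronicity, all at the transition state.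

The path ends at the ring products `C[C@H]1N=NC=C1Cc1ccccc1F` and `CCOC(=O)CC1=CN=N[C@@H]1C`. At that end, the reaction energy in electronic energy between the minima at the two ends of the path at ωB97M-V/def2-TZVP//B3LYP-D3(BJ)/def2-SVP in the gas phase for the ethoxycarbonyl member, -54.3 kcal/mol, and that for the 2-fluorophenyl member, -54.6 kcal/mol, are about the same.

A final look goes to the method that supplied the geometries. There the calculation has an 18.6 kcal/mol barrier in electronic energy above the complex of the two partners at B3LYP-D3(BJ)/def2-SVP in the gas phase for the ethoxycarbonyl member. Beside it stands a 16.6 kcal/mol barrier in electronic energy above the complex of the two partners at B3LYP-D3(BJ)/def2-SVP in the gas phase for the 2-fluorophenyl member.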